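Put yourself in the seat of someone who sees only the drawn structures, `C[C:9]#[N:3]` and `C[CH2:6][C:7](C)([NH2:2])O` on one side, `[H]/[N:2]=[C:7](/C)O` and `[H]/[N:3]=[C:9](/C)[CH2:6]C` on the other. The forecaster thought at once of a group transfer around a ring, with a carbon rather than a hydrogen as one of the migrating groups. The forecaster judged that feature to be the decisive one. It reasoned that a saturated carbon would have to be partly bonded to two partners at once, at a cost in distortion that a hydrogen would not pay. The forecaster argued that the ethyl group would be a poor migrating group, with nothing to steady its partial bonds. The hydroxyl group on C7 was thought to help somewhat, and the forecaster thought the methyl group on the nitrile would soften C9 as an acceptor, but it concluded that neither would pay for stretching the carbon-carbon bond. A barrier on the high side was what it expected.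

What about the look of the transition state? The forecaster reasoned that the bonds traded on the two sides would roughly balance, and from that balance it expected a central transition state. The hydrogen should then sit roughly between the two nitrogens. The forecaster expected the forming bond to N3 to be somewhat longer than the breaking bond to N2, since it thought the hydrogen shift would accompany the carbon transfer.

Before any number, read the drawing yourself. C6-C9 forms and H2-N3 forms. C7-C6 breaks and N2-H2 breaks. The reacting atoms C6, C7, N2, H2, N3 and C9 make up a ring of six atoms at the transition state. In the products C7 carries a double bond to N2, and C9 carries a double bond to N3 where the nitrile had a triple bond.

The energies are electronic energies at B3LYP-D3/TZVP in the gas phase, each side as the set optimised it, each molecule on its own: the energies and the saddle point come from the RGD1 data set, which assigned the saddle point to this reaction with a trained classifier and reports no path followed from it at a DFT level. Ours are the bond orders (Wiberg, IAO basis) and the IAO charges, at B3LYP-D3(BJ)/def2-SVP on the set's geometries.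

Where does the hydrogen sit? The optimised saddle point has N2-H2 measuring 1.08 Å at the transition state. On that breaking bond, the forecast of 1.22 Å for N2-H2 is 0.14 Å longer than the calculated value and counts as a hit. Across the gap, toward the nitrile nitrogen, you find H2-N3 measuring 1.61 Å. The forecast of 1.32 Å for H2-N3 is 0.29 Å shorter than the calculated value.

And the two carbon contacts? The geometry shows C6-C9 measuring 2.23 Å and C7-C6 measuring 2.57 Å. The bond orders put the four side by side: the bond order of C6-C9 at the transition state, 0.36, is larger than that of H2-N3, 0.19, and the bond order of N2-H2 at the transition state, 0.70, is larger than that of C7-C6, 0.25. Expressed as shares of the change between the reactant and product pictures, C7-C6 stands at 74% of its change in bond order at the transition state, while C6-C9 stands at 37% of its change in bond order. For the two bonds to hydrogen, N2-H2 stands at 25% of its change in bond order, and H2-N3 stands at 21% of its change in bond order. Averaging over the ring, the four forming and breaking bonds have made 39% of their change in bond order on average, and the analysis assigns a synchronicity of 0.71 at the transition state. Now to the position of the saddle point: the blind forecast that the transition state would be central does not hold: the transition state is early.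

How do the two sides compare in energy? The calculation finds a 1.8 kcal/mol reaction energy. For the back reaction there is a reverse barrier of 71.4 kcal/mol above the separate products. How high is the climb in the forward direction? It comes out as a barrier of 73.2 kcal/mol above the separate reactants. As for the height, the blind forecast of 54.0 kcal/mol for the barrier lies 19.2 kcal/mol under the calculated value.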